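Student: How do I think through this step from the drawing alone: `[CH2:4]=[CH:8]COc1[c:7]c([C@H](C)CC/C=C/NC(OC)=O)oc(=O)c1C(=O)CC>>C(C)C(c1c2[c:7](c(oc1=O)[C@@H](CC/C=C/NC(=O)OC)C)[C@H:8](CO2)[CH2:4])=O`?

Tutor: Begin with the neighbours of the reacting atoms. C7 is a ring carbon that carries no hydrogen as drawn. One ring carbon beside it bears the allyloxy group, and the other bears the branched chain and is bonded to the ring oxygen. An ethyl ketone group sits on the ring carbon just beyond the allyloxy carbon. C8 is the inner alkene carbon of the allyl group: it is bonded to the methylene on the oxygen and double-bonded to C4, the terminal methylene. Now compare the two sides of the drawing. One bond forms, C8-C7, and C4-C8 turns into a single bond. In the product, C4 is a methylene carrying the unpaired electron.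

Read left to right, the step is a five-membered ring closure by an aryl radical onto an allyl group.

That leaves some questions. How close are C8 and C7 at the transition state, and how much has the alkene bond changed there? How large is the barrier, and where does the step come out?

The forming bond stands at C8-C7 at 2.41 Å at the transition state, beside C4-C8 of length 1.34 Å in the transition structure. For the alkene bond, compare C4-C8 at 1.32 Å at the path's start. The two bonds then stand at C8-C7 at 1.51 Å at the path's end and C4-C8 at 1.48 Å at the product end.

For the energies, barriers count from the minimum at the start of the path, as gas-phase free energy (Grimme's treatment of low modes, 298 K, 1 atm). The energies and geometries rest on OrbMol v2, a neural network potential. The step has a barrier that comes to 2.0 kcal/mol. As for where it comes out, the calculation shows a reaction energy that comes to -37.8 kcal/mol from one end of the path to the other. The barrier rests on a single starting conformer. The potential aims to copy ωB97M-V with def2-TZVPD.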